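How far along its path does the saddle point lie when this ring sheds carbon monoxide, and does the step go with its class?

Let us read the groups at the reacting atoms straight off the drawing: `C[N:3]1[C:6](=[O:1])[C:5](=O)[C:7](Cl)=[C:4]1c1c(F)c(F)c(F)c(F)c1F>>C/[N:3]=[C:4](\c1c(F)c(F)c(F)c(F)c1F)[C:7](Cl)=[C:5]=O.[C-:6]#[O+:1]`. As drawn, from left to right, this step is a loss of carbon monoxide from a pyrrole-2,3-dione to an imidoylketene.

Take the reactant atom by atom. Its central ring has five atoms: N3, C6, C5, C7 and C4. N3 carries a methyl group and is bonded to C6 and to C4. C6 carries O1 as a carbonyl oxygen and stands between N3 and C5. C5 carries a carbonyl oxygen of its own, one without a label, and its other ring neighbour is C7. C7 carries a chlorine atom and is joined to C4 by a carbon-carbon double bond. C4 carries a pentafluorophenyl group, a benzene ring with a fluorine atom on each of its five other ring carbons, and is bonded to N3. The two carbonyl carbons are thus direct neighbours, and C6 is the one of them bonded to nitrogen.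

Two bonds break in this step, N3-C6 and C6-C5. Both end at C6, so that atom leaves the ring with O1 still attached, as `[C-]#[O+]`. Beside those two bonds stand the methyl group on N3, the pentafluorophenyl group on C4, the carbonyl oxygen on C5 and the chlorine on C7.

What remains is the open chain `C/[N:3]=[C:4](/[C:7](Cl)=[C:5]=O)c1c(F)c(F)c(F)c(F)c1F`. In it, N3-C4 rises to a double bond, and N3 still carries its methyl group. C7-C4 drops to a single bond. C5-C7 rises to a double bond, so C5 now has double bonds on both sides, one to C7 and one to its oxygen, and is the central carbon of the ketene. C7 still carries the chlorine, and C4 the pentafluorophenyl group. C6-O1 is drawn double in the reactant and triple in the product. As drawn, neither the reactant nor the open chain bears a formal charge, while the small product has a negative charge on C6 and a positive charge on O1.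

How far a bond has come means the share that it has made of its change in Wiberg bond order between the path's two ends; energies are electronic, at B3LYP-D3(BJ)/def2-SVP, in the gas phase, counted from the minimum at the reactant end of the path. This step's barrier is 48.2 kcal/mol and its reaction energy +39.9 kcal/mol. The saddle point in numbers: N3-C6 2.17 Å (bond order 0.26) and C6-C5 2.27 Å (bond order 0.23). 75%: so far, on the mean, the two breaking bonds have come at the saddle point; over 227 steps of the class, computed alike, the median is 74%, and the middle eight tenths run from 71% to 77%: this step lies inside that span. Halved at the median of their reaction energies, +38.0 kcal/mol, these steps show a median of 73% at the saddle points of the less uphill half and of 76% in the other half: in this class the bonds have come less far at the saddle points of the less uphill steps; this step is of the more uphill half. Taken class by class, 167 classes computed alike: the classes' saddle points lie at a median of 26% in the third with the most downhill median reaction energies (-107.9 kcal/mol to -35.0 kcal/mol), 39% in the middle third, 51% in the third at the uphill end (-7.8 kcal/mol to +38.4 kcal/mol); this step's class, at +38.0 kcal/mol, belongs to the last third; for related steps textbooks know this direction, the more downhill the earlier the saddle point, as the Hammond postulate. Eight of ten or more of the steps of this step's class keep within 3 points of its median; allow for as much on a next step of the class; less far the less uphill that next step is. This step's reaction energy is better taken from ωB97M-V/def2-TZVP, which on the same geometries gives +30.9 kcal/mol. At ωB97M-V/def2-TZVP the median reaction energy for this step's class would be about +29 kcal/mol in place of +38.0 kcal/mol.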